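A: Start with `C=[C:1]1C[CH:8]1[C:6](N)=[O:2]`. C1 is a ring carbon of a three-membered ring and carries a methylene group outside the ring by a double bond. C8 is its ring neighbour and carries the amide carbon C6, which bears the amino group and the carbonyl oxygen O2.

B: And the product?

A: `C=[C:1]1C[CH:8]=[C:6](N)[O:2]1`. A five-membered ring with O2 in it, joined to C1 and to C6. The methylene group is still on C1, the amino group still on C6.

B: Then name the bonds.

A: C1-C8 breaks, and that opens the small ring. C1-O2 forms. C6-C8 rises to a double bond, and C6-O2 drops to a single bond. C1 leaves C8 and arrives at O2, at the other end of the amide unit.

B: Which atoms take part at the saddle point?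

A: C1, C8, C6 and O2. At the saddle point the reacting atoms form a ring of four atoms.

B: Where do the geometries come from?

A: The saddle point and the minima on both sides were optimised at B3LYP-D3(BJ)/def2-SVP. Each further level is a single point on those structures.

B: Then two things are open. How high is the barrier, and by how much does the number differ from level to level? State the convention before any energy.

A: For the energies, what follows is electronic energy at B3LYP-D3(BJ)/def2-SVP in the gas phase wherever nothing else is named, with each barrier counted from the minimum at the reactant end of the path.

B: Begin with the level that lacks only the dispersion term.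

A: For that comparison, at B3LYP-D3(BJ)/def2-SVP, in electronic energy, the D3(BJ) dispersion term moves the barrier, counted from the minimum at the reactant end of the path, by 0.5 kcal/mol, which counts as about the same.

B: What of the two remaining levels?

A: As for the one, in electronic energy in the gas phase, the change from B3LYP-D3(BJ)/def2-SVP to M06-2X/def2-TZVP//B3LYP-D3(BJ)/def2-SVP raises the barrier, counted from the minimum at the reactant end of the path, by 4.5 kcal/mol.

B: And the other?

A: There, in electronic energy in the gas phase, the change from B3LYP-D3(BJ)/def2-SVP to ωB97M-V/def2-TZVP//B3LYP-D3(BJ)/def2-SVP raises the barrier, counted from the minimum at the reactant end of the path, by 1.2 kcal/mol.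

B: What about the reaction energy, before we come to the barriers themselves?

A: At the geometry's own level the calculation finds a reaction energy in electronic energy between the minima at the two ends of the path at B3LYP-D3(BJ)/def2-SVP in the gas phase that comes to -3.9 kcal/mol.

B: And at the remaining levels, in the same order?

A: Next comes a reaction energy in electronic energy between the minima at the two ends of the path at B3LYP/def2-SVP//B3LYP-D3(BJ)/def2-SVP in the gas phase that comes to -3.6 kcal/mol. Then there is a reaction energy in electronic energy between the minima at the two ends of the path at M06-2X/def2-TZVP//B3LYP-D3(BJ)/def2-SVP in the gas phase that comes to -3.9 kcal/mol. The fourth value is a reaction energy in electronic energy between the minima at the two ends of the path at ωB97M-V/def2-TZVP//B3LYP-D3(BJ)/def2-SVP in the gas phase that comes to -5.0 kcal/mol.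

B: Now the barriers, all four side by side.

A: For this migration of C1, on the geometries optimised at B3LYP-D3(BJ)/def2-SVP, the saddle point's and those of the minima on both sides, the barrier in electronic energy above the minimum at the reactant end of the path in the gas phase comes to 55.6 kcal/mol at B3LYP-D3(BJ)/def2-SVP, 56.1 kcal/mol at B3LYP/def2-SVP, 60.0 kcal/mol at M06-2X/def2-TZVP and 56.8 kcal/mol at ωB97M-V/def2-TZVP.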